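`N#[C:2][O:4][C:9](O)=[CH2:8]`

What sits on the reacting atoms as drawn? On C9 you find a hydroxyl group, on C2 the nitrogen of a cyano group, and on C8 two hydrogens, in this step: `N#[C:2][O:4][C:9](O)=[CH2:8]>>N#[C:2][CH2:8][C:9](O)=[O:4]`. The steps of one class all share one pattern of changing bonds between the same elements; in this step a carbon-carbon bond forms, a carbon-oxygen bond breaks, a carbon-oxygen single bond becomes a double bond and a carbon-carbon double bond becomes a single bond; the members are steps that start from one molecule, taken from a public data set and computed anew. The class takes in which changing bonds share an atom and leaves out all else in a structure; in size the members go up to 10 non-hydrogen atoms.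

Now read the reactant, `[CH2:8]=[C:9](O)[O:4][C:2]#N`, as a chain of atoms. O4 links C9 to C2, with a single bond to each. C9 is also double-bonded to C8, a methylene end. You are looking at an alkene carbon that bears two oxygens, one of them carrying the cyano group.

Which bonds have to change? C8-C2 forms, and this new bond joins the methylene end to the cyano carbon. O4-C2 breaks. C9-O4 rises to a double bond, and C9-C8 drops to a single bond. How many atoms are in play? Four: C2, O4, C9 and C8, and at the saddle point these reacting atoms form a ring of four atoms.

And what is new in the product, `N#[C:2][CH2:8][C:9](=[O:4])O`? It is a carboxylic acid: C9 now bears O4 as a carbonyl oxygen, and C8 is a methylene carbon set between C9 and the cyano carbon C2.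

The two barriers are taken from the minimum at the reactant end of the path; one level serves throughout, B3LYP-D3(BJ)/def2-SVP, for geometries and harmonic frequencies too; free energies are for an ideal gas at 1 atm, 298.15 K; in this class one molecule passes through the saddle point. Three terms lead from the electronic barrier to the free energy of activation: zero-point energy, thermal enthalpy, and minus the temperature times the entropy, each as a change. In electronic energy the barrier is 49.3 kcal/mol, in free energy 49.5 kcal/mol: this step's correction comes to +0.2 kcal/mol. By itself the entropy term is +1.6 kcal/mol: on one molecule's way to the saddle point, translation and nearly all rotation stay as they were. Among 79 steps of this class the correction runs from -3.5 kcal/mol to -0.3 kcal/mol in four cases of five, with -1.8 kcal/mol as its median; the step told here lies over that range. A margin of 1.7 kcal/mol around the electronic barrier less 1.8 kcal/mol took in at least four in five of these steps: keep it for a further step. 49.3 kcal/mol less 1.8 kcal/mol leaves 47.5 kcal/mol; computed: 49.5 kcal/mol; the gap, 2.0 kcal/mol, lies outside the margin.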